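Start where the first thought started, with the drawing: `CC(=O)[C:8]#[N+:3][N-:1]C.C[C:5]#[C:9]C=O>>CC(=O)[c:8]1[n:3][n:1](C)[c:5](C)[c:9]1C=O`. The forecaster reasoned that the ring closure should release a large driving force, and that the transition state should therefore sit early with both new bonds still long. The step drawn here, read from left to right, is a 1,3-dipolar cycloaddition of a nitrile imine to an alkyne. Partner A is `C[N-:1][N+:3]#[C:8]C(C)=O`, which bears N1, N3 and C8, and partner B is `C[C:5]#[C:9]C=O`, which bears C5 and C9.

Read the drawing with me. C8 carries the acetyl group and N1 carries a methyl group, while C5 carries a methyl group and C9 the aldehyde group. Two bonds form, C8-C9 and N1-C5.

Which new bond should be the shorter one? The forecaster reasoned that N1 should be the nucleophilic end of partner A. It expected the acetyl group to make C8 the electrophilic end. On partner B the aldehyde group should leave C5 as the electron-poor carbon. The forecaster concluded that N1 should reach for C5 and that N1-C5 should be the shorter bond at the transition state. C8-C9 would join two electron-deficient carbons with carbonyl groups on both, and that bond should stay the longer one.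

How high should the climb be? The forecaster reasoned that the acetyl group should weaken partner A as a donor. It expected only a fair frontier-orbital match with an electron-poor partner B. The forecaster argued that the high reactivity of the dipole should help in the other direction. It also expected help from what it mistook for an open end at C5, which in fact carries a methyl group. From that balance the forecaster inferred a free-energy barrier above the complex of the two partners.

Now open the calculation and go to the saddle point. The optimised structure has a single imaginary frequency of 310i cm-1. C8-C9 makes up 77% of the stretching of the two forming bonds in the imaginary mode, and N1-C5 makes up 23% of the stretching of the two forming bonds in the imaginary mode.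

What length does the C8-C9 contact have? The calculation places C8-C9 at 2.32 Å at the transition state. The forecast of 2.35 Å for C8-C9 is 0.03 Å longer than the calculated value and counts as a hit. And the other contact? Here the structure has N1-C5 at 2.50 Å. The forecast of 2.15 Å for N1-C5 is 0.35 Å shorter than the calculated value. The guess that N1-C5 would be the shorter of the two new bonds at the transition state does not hold. Where do the two bonds end? The path finishes with C8-C9 at 1.44 Å at the product end of the path and N1-C5 at 1.36 Å.

How far have they come at the saddle point, then? One note on terms first: charges are IAO charges and bond orders are Wiberg bond orders in the IAO basis, at B3LYP-D3(BJ)/def2-SVP. The bond order of C8-C9 at the transition state, 0.19, and that of N1-C5, 0.15, are about the same. In terms of change, C8-C9 has made 15% of its change in bond order at the transition state, and N1-C5 has made 12% of its change in bond order. On average the two forming bonds stand at 14% of their change in bond order. The same structure has a synchronicity of 0.86 at the transition state. Inside the two partners you find N3-N1 with a bond order of 1.52 at the transition state, C8-N3 with a bond order of 2.00 and C9-C5 with a bond order of 2.53. Across the partners, partner A has given up 0.03 e of charge at the transition state, and partner B has taken up 0.03 e of charge at the transition state.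

Turning to the position of the saddle point on the path: the blind forecast that the transition state would be early holds: the transition state is early. The path runs in one stage. Along the path N1-C5 lags behind C8-C9.

Now the energies, on this footing: the setting, unless another is named: free energy (low modes after Grimme, 1 atm), ωB97X-D/def2-TZVP//B3LYP-D3(BJ)/def2-SVP, the gas phase, with a barrier measured from the complex of the two partners. The step as a whole comes with a reaction energy of -95.3 kcal/mol between the minima at the two ends of the path, in free energy (low modes after Grimme, 1 atm) at ωB97X-D/def2-TZVP//B3LYP-D3(BJ)/def2-SVP in the gas phase.

What does it cost to bend the partners? The electronic distortion energy of partner B at B3LYP-D3(BJ)/def2-SVP in the gas phase, 5.5 kcal/mol, is smaller than that of partner A, 10.3 kcal/mol. Once bent, they meet with an electronic interaction energy of -13.5 kcal/mol between the two distorted partners at the transition state at B3LYP-D3(BJ)/def2-SVP in the gas phase. The 10.3 kcal/mol of electronic energy to distort partner A, the 5.5 kcal/mol of electronic energy to distort partner B and the electronic interaction energy of -13.5 kcal/mol between them add up to the barrier of 2.3 kcal/mol in electronic energy above the separated molecules at B3LYP-D3(BJ)/def2-SVP in the gas phase.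

And the climb in free energy? The calculation arrives at a barrier that comes to 16.8 kcal/mol above the complex of the two partners, in free energy (low modes after Grimme, 1 atm) at ωB97X-D/def2-TZVP//B3LYP-D3(BJ)/def2-SVP in the gas phase. The blind forecast of 17.0 kcal/mol for the barrier in free energy (low modes after Grimme, 1 atm) above the complex of the two partners at ωB97X-D/def2-TZVP//B3LYP-D3(BJ)/def2-SVP in the gas phase lies 0.2 kcal/mol over the calculated value and counts as a hit.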